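I need two new bonds in `C/[C:7](C(=O)C(F)(F)F)=[S+:1]\[O-:4].FC(F)C[C:6]#[CH:5]>>C[C@@:7]1(C(=O)C(F)(F)F)[S:1][O:4][CH:5]=[C:6]1CC(F)F`: C7-C6 and O4-C5. Nothing has to break outright. C7-S1 drops to a single bond. C6-C5, the triple bond, ends as a double bond. As drawn, from left to right, this step is a 1,3-dipolar cycloaddition of a sulfine (a thiocarbonyl oxide) to an alkyne. This sulfine has two forms, and this step starts from the one with the larger group on carbon across from the oxygen; its barrier and reaction energy count from that form alone.

Now I sort the molecules. Partner A is `C/[C:7](=[S+:1]\[O-:4])C(=O)C(F)(F)F`, which bears S1, O4 and C7, and partner B is `[CH:5]#[C:6]CC(F)F`, which bears C5 and C6. C7 carries a methyl group and the trifluoroacetyl group. C6 carries the difluoroethyl chain. C5 carries one hydrogen. The product closes a five-membered ring through S1, O4, C5, C6 and C7. I have two ends of the alkyne to tie to C7 and O4, and I have several questions. How long are the new bonds at the transition state? Which partner gives electrons? What does the bending cost? How high is the climb?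

I go to the transition state. The reacting atoms form a ring of five atoms there. The optimised structure has 2.25 Å for C7-C6 and 2.05 Å for O4-C5 at the transition state. The product has C7-C6 measuring 1.52 Å at the product end of the path and O4-C5 measuring 1.35 Å.

The bond orders are of Wiberg's kind, in the IAO basis and the charges are IAO charges, at B3LYP-D3(BJ)/def2-SVP. How far has each new bond come? I take the two new bonds. The bond order of C7-C6 at the transition state, 0.32, and that of O4-C5, 0.36, are about the same. I want a common measure. The two forming bonds have made 33% of their change in bond order on average at the transition state. C7-C6 and O4-C5 are about equally far along at the transition state. Now the old bonds. The saddle point holds a C7-S1 bond order of 1.24 at the transition state, an S1-O4 bond order of 1.17 and a C6-C5 bond order of 2.43. Where does that put the saddle point on the path? The saddle point is early. How many stages are there? Along the path the bonds change in one stage.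

Now the electrons. Which partner gives them up? Partner B has given up 0.07 e of charge at the transition state, and partner A has taken up 0.07 e of charge at the transition state. Which orbital pair stands closer in energy? The gap from the HOMO of partner B to the LUMO of partner A at B3LYP-D3(BJ)/def2-SVP, 3.9 eV, is smaller than the gap from the HOMO of partner A to the LUMO of partner B at B3LYP-D3(BJ)/def2-SVP, 8.3 eV.

Now the height. Unless something else is named, barriers are counted from the separated molecules and given in electronic energy, in the gas phase, at ωB97M-V/def2-TZVP//B3LYP-D3(BJ)/def2-SVP. I get a barrier of 25.7 kcal/mol at ωB97M-V/def2-TZVP//B3LYP-D3(BJ)/def2-SVP in the gas phase, in electronic energy, above the separated molecules. What does it cost to bend each partner into shape? The 16.8 kcal/mol of electronic energy to distort partner A, the 10.9 kcal/mol of electronic energy to distort partner B and the electronic interaction energy of -12.6 kcal/mol between them add up to the barrier of 15.1 kcal/mol in electronic energy above the separated molecules at B3LYP-D3(BJ)/def2-SVP in the gas phase. Where does the step end? It ends with a reaction energy of -50.4 kcal/mol at ωB97M-V/def2-TZVP//B3LYP-D3(BJ)/def2-SVP in the gas phase, in electronic energy, between the separate, relaxed molecules of the two sides.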